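The groups at the reacting atoms stand in the drawing: `C[C:8]#[N+:5][CH2-:4].CCC/[CH:2]=[CH:6]/C>>CCC[C@@H:2]1[CH2:4][N:5]=[C:8](C)[C@H:6]1C`. As drawn, from left to right, this step is a 1,3-dipolar cycloaddition of a nitrile ylide to an alkene. In the nitrile ylide, C8 carries a methyl group and is joined by a triple bond to N5, which bears the formal positive charge; N5 is also bonded to C4, a methylene end with the formal negative charge. In the alkene, C2 carries a propyl group and one hydrogen, C6 carries a methyl group and one hydrogen, and these two groups are drawn trans across the double bond. Two bonds form, each joining a carbon of the nitrile ylide to a carbon of the alkene: C8-C6 and C4-C2. C6-C2 drops to a single bond. The product is a neutral five-membered ring through C2, C4, N5, C8 and C6; its one double bond is the carbon-nitrogen bond that was drawn triple in the nitrile ylide, and C2 and C6 are now stereocentres. Electronic energies in the gas phase, barriers from the separated molecules; both levels on geometries from B3LYP-D3(BJ)/def2-SVP. From B3LYP/def2-SVP to B3LYP-D3(BJ)/def2-SVP this step's barrier goes from 13.1 kcal/mol to 6.1 kcal/mol: by -7.0 kcal/mol. In its class the 250 steps computed alike have a median move of -7.2 kcal/mol; eight of ten of those steps lie between -8.7 kcal/mol and -6.1 kcal/mol: this step lies inside that span. For a next step computed alike expect the barrier at B3LYP-D3(BJ)/def2-SVP within 1.5 kcal/mol of its barrier at B3LYP/def2-SVP plus the class's median: in the class itself that held for eight of ten or more of the steps. With nothing added this step's barriers at B3LYP/def2-SVP and at B3LYP-D3(BJ)/def2-SVP lie 7.0 kcal/mol apart; counting the median in, the sum is 5.9 kcal/mol, the distance 0.2 kcal/mol: within the allowance. This step is itself among the 250 steps counted.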